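You asked what moves in this step, and the structure itself holds the answer: `[RhH2+:6]<-1<-2(<-[P:2](CCC[P:1]1(C)C)(C)C)(<-[OH]C)<-[CH:4](=[CH2:3]2)Cc1ccc(OC)c(c1)-c1noc(c1)CO>>[RhH+:6]<-1([C@H:4](Cc2cc(c(OC)cc2)-c2cc(on2)CO)[CH3:3])(<-[P:1](C)(CCC[P:2]1(C)C)C)<-[OH]C`. Begin at the far end, at the hydroxymethyl group on the isoxazole ring. That ring is joined to a benzene ring, where a methoxy group sits on the neighbouring carbon. From the benzene ring a methylene group leads to C4, and C4 is double-bonded to C3, the terminal carbon of the alkene. Both alkene carbons sit side-on at the metal, and with them we arrive at Rh6. At the start Rh6 carries bis(dimethylphosphino)propane and methanol. Two hydrogens also sit on the metal, and one of them is called H6 here. What happens here is a hydride shift from a cationic rhodium dihydride to the end carbon of a bound alkene. The system is a cation with one charge, taken without a counterion. The geometries and energies stem from a neural network potential, OrbMol v2. One arrangement of the ligands was computed.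

Now for what the drawing leaves open. Which contacts really change along the way? C3-H6 forms, and Rh6-H6 and Rh6-C3 pass into an agostic contact. What does the last frame hide? Though it is not drawn, at the end H6 and C3 are still held by Rh6, an agostic contact. Must the alkene turn before the hydrogen can travel? The alkene starts lined up with the bond from Rh6 to H6, so no turn is in the barrier.

Take the shape next, starting with the travelling hydrogen. In the starting form Rh6-H6 is 1.58 Å, at the top of the barrier 1.62 Å, in the final form 1.84 Å. Its destination carbon comes after it. At the top of the barrier Rh6-C3 measures 2.23 Å; it is 2.26 Å in the starting form and 2.31 Å in the final form. By what angle does the hydrogen pass across? At the top of the barrier the angle Rh6-H6-C3 comes to about 90°; it is 72° in the starting form and 97° in the final form. What happens inside the alkene? C4-C3 passes from 1.37 Å through 1.42 Å at the top of the barrier to 1.50 Å. How does the inner carbon respond? Rh6-C4 is 2.17 Å at the top of the barrier and 2.07 Å in the final form. And the two phosphorus atoms? Rh6-P1 passes from 2.37 Å through 2.32 Å at the top of the barrier to 2.23 Å. Rh6-P2 stands at 2.30 Å at the top of the barrier, against 2.26 Å in the starting form and 2.35 Å in the final form. What of the new bond? In the final form C3-H6 stands at 1.19 Å. The saddle-point length of C3-H6 is left out, as the method fixes it less well.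

Now the energies, beginning with where they come from. OrbMol v2 was fitted to ωB97M-V/def2-TZVPD, and a small network trained at this level on like steps corrected its electronic energies. Zero-point energy is not part of the electronic energies, and a hydrogen moves in this step. Numbers mean gas-phase electronic energy, counted from the first minimum. The step crosses a 3.4 kcal/mol barrier. The path started from one starting conformer. The end lies 2.1 kcal/mol below the start, and the product faces a return barrier of 5.5 kcal/mol. How far along the cycle does the calculation reach? Just this step of the cycle was computed.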